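Bonds to sort out, reading `O=[C:2]1[CH2:5][C@@:6](C2CC2)(C(F)(F)F)[O:9]1>>O=[C:2]=[CH2:5].FC(F)(F)[C:6](C1CC1)=[O:9]`: C5-C6 breaks and O9-C2 breaks.

The step drawn here, read from left to right, is a [2+2] cycloreversion of a beta-lactone to a ketene and a carbonyl compound.

The left side is one molecule, `O=[C:2]1[CH2:5][C@@:6](C2CC2)(C(F)(F)F)[O:9]1`, a four-membered ring of three carbons and one oxygen. C2 is the lactone carbonyl carbon, bonded to O9 and C5 and carrying an exocyclic oxygen. C5 is a methylene carbon. C6 is bonded to C5 and O9 and also bears a cyclopropyl group and a trifluoromethyl group. Its four neighbours all differ, and it is drawn as a stereocentre.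

The right side is two separate molecules. The ketene `[CH2:5]=[C:2]=O` contains C2 and C5: C2 is its central carbon, and C5 is a methylene end. The trifluoromethyl cyclopropyl ketone `[O:9]=[C:6](C1CC1)C(F)(F)F` contains C6 and O9, with C6 as the carbonyl carbon, and it has no stereocentre. O9 starts as the ring oxygen and ends as the ketone's carbonyl oxygen.

On the product side, C5-C2 rises to a double bond, and C6-O9 rises to a double bond. Those atom pairs are already joined in the ring; what is new is the second bond in each.

Electronic energies in the gas phase are used throughout; a reaction energy is the difference between the separate, relaxed molecules of the two sides; only the level of the energy changes: the geometries are those of B3LYP-D3(BJ)/def2-SVP. This step's reaction energy reads 31.3 kcal/mol at B3LYP-D3(BJ)/def2-SVP and 23.5 kcal/mol at B3LYP-D3(BJ)/def2-TZVP; that is a shift of -7.8 kcal/mol. For this class (167 counted steps), the shift has its median at -5.9 kcal/mol; -7.3 kcal/mol to -5.4 kcal/mol holds eight of ten; among those counted, this step lies under that span. Given a further step of the class, take 5.9 kcal/mol off the value at B3LYP-D3(BJ)/def2-SVP, and the result estimates its reaction energy at B3LYP-D3(BJ)/def2-TZVP, give or take 1.4 kcal/mol, that span's farthest reach from its median; such a margin covers the move from one level to the other and says nothing of the error left at the second. This step by the rule: 31.3 kcal/mol less 5.9 kcal/mol comes to 25.4 kcal/mol; at B3LYP-D3(BJ)/def2-TZVP the calculation gives 23.5 kcal/mol, 1.9 kcal/mol away, outside the margin. With the geometries unchanged, a better level, ωB97M-V/def2-TZVP, gives this step a reaction energy of +31.5 kcal/mol.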